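As drawn, the reactant `Fc1cccc([C:5]([S:3][CH2:7][CH:6]=[CH2:4])=[CH2:8])c1` carries three groups on C5: the fluorophenyl ring, attached at a position meta to the fluorine, the terminal methylene C8 through a double bond, and the sulfur S3. On its other side S3 bears an allyl group, in which the methylene C7 is joined to C6 and C6 is doubly bonded to the terminal C4. In the product `Fc1cccc([C:5](=[S:3])[CH2:8][CH2:4][CH:6]=[CH2:7])c1` the same C5 keeps the aryl ring. The bookkeeping can be read from the two drawings. C8-C4 forms and S3-C7 breaks. C5-S3 rises to a double bond, and so does C7-C6. C8-C5 drops to a single bond, as does C6-C4. The reacting atoms make up a ring of six at the transition state, and the shape treated in this case is the boat.

From the structures alone, the forecaster reasoned that the six atoms would exchange their bonds in a single cyclic event, so that the path should show one smooth stage. The forecaster argued that the bond from sulfur to carbon is long and comparatively weak and should therefore be easy to stretch, so that S3-C7 was expected to change before C8-C4. The forecaster thought that the aryl group on C5 would support the developing thiocarbonyl group, which it thought would help the breaking bond to run ahead. The position of the transition state was expected to be central. For the height of the barrier, the forecaster reasoned that the boat arrangement should suffer eclipsing and a flagpole contact between the central allyl CH and the substituent on C5, and it expected the boat to lie above the chair for that reason.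

Two conventions are needed for what comes next. On the energies: unless something else is named, an energy here is an electronic energy at B3LYP-D3(BJ)/def2-SVP in the gas phase, and a barrier is counted from the minimum at the reactant end of the path. On the bonds: the bond orders are of Wiberg's kind, in the IAO basis.

The path is followed from the reactant end, with attention on the two sigma bonds at opposite ends of the six-atom array. Where do C8 and C4 stand, and what does S3-C7 look like, at the start of the stretch? In the calculation, at 1% of the stretch of the path in which the bonds change the electronic energy at B3LYP-D3(BJ)/def2-SVP in the gas phase is 7.2 kcal/mol above the minimum at the reactant end of the path, with C8-C4 at 2.87 Å (bond order 0.03), S3-C7 at 1.92 Å (0.90). The next thing to locate is the top of the profile. The transition state lies at 53% of the stretch of the path in which the bonds change. The climb to that point comes out as a 21.6 kcal/mol barrier in electronic energy above the minimum at the reactant end of the path at B3LYP-D3(BJ)/def2-SVP in the gas phase, and a single-point evaluation on the same geometries yields a 29.7 kcal/mol barrier in electronic energy above the minimum at the reactant end of the path at ωB97M-V/def2-TZVP//B3LYP-D3(BJ)/def2-SVP in the gas phase. With respect to the height, the blind forecast of 31.0 kcal/mol for the barrier in electronic energy above the minimum at the reactant end of the path at B3LYP-D3(BJ)/def2-SVP in the gas phase was 9.4 kcal/mol too high. The blind forecast that the transition state would be central holds: judged by how far the bond changes have come, the transition state is central.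

The question of sequence is addressed through the midpoints of the two sigma-bond changes. For the breaking bond, S3-C7 reaches half of its change at 48% of the stretch of the path in which the bonds change; for the forming bond, C8-C4 reaches half of its change at 58% of that stretch. Concerning the sequence, the blind forecast that S3-C7 would change before C8-C4 along the path has the numbers leaning its way: they put S3-C7 ahead, though not by enough on every measure for a firm call.

Beyond the saddle point the same two distances remain the things to watch, now close to the product end. There, at 97% of the stretch of the path in which the bonds change the electronic energy at B3LYP-D3(BJ)/def2-SVP in the gas phase is 5.3 kcal/mol above the minimum at the reactant end of the path, with C8-C4 at 1.61 Å (bond order 0.91), S3-C7 at 2.82 Å (0.05). As to the overall form of the profile, the blind forecast that the path would run in one stage holds: the path runs in one stage.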